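`CC(C)/[CH:7]=[S+:1]/[O-:2].C[C:3](CC#N)=[CH2:5]`

Take the ring of five atoms in which the bonds change, and walk round it with me: C7, S1, O2, C3, C5 and back to C7. Here is the step as drawn: `CC(C)/[CH:7]=[S+:1]/[O-:2].C[C:3](CC#N)=[CH2:5]>>CC(C)[C@@H:7]1[S:1][O:2][C@@:3](C)(CC#N)[CH2:5]1`. The step drawn here, read from left to right, is a 1,3-dipolar cycloaddition of a sulfine (a thiocarbonyl oxide) to an alkene. This sulfine has two forms, and this step starts from the one with the larger group on carbon across from the oxygen; its barrier and reaction energy count from that form alone.

Read the two molecules atom by atom. In `CC(C)/[CH:7]=[S+:1]/[O-:2]` you have C7 carrying one hydrogen and an isopropyl group, joined by a double bond to S1. S1 has a formal positive charge and is bonded to O2, which has a formal negative charge. In `[CH2:5]=[C:3](C)CC#N` you have C3 carrying a methyl group and a cyanomethyl group, joined by a double bond to C5, a methylene end.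

Now draw the lines across the ring. C7 meets C5 and O2 meets C3: two bonds form, C7-C5 and O2-C3. C7-S1 drops to a single bond, and C5-C3 drops to a single bond. In `CC(C)[C@H:7]1[CH2:5][C@:3](C)(CC#N)[O:2][S:1]1` you can trace S1 bonded to C7 and O2, with the formal charges gone. C5 and C3 stay bonded to each other in the ring, as do C7 and S1, and S1 and O2. The isopropyl group stays on C7, and C3 keeps its methyl and cyanomethyl groups. The transition state is endo, with the methyl group as the reference.

Keep two conventions in mind from here on: unless something else is named, an energy here is an electronic energy at B3LYP-D3(BJ)/def2-SVP in the gas phase and a barrier is counted from the complex of the two partners, and the bond orders are of Wiberg's kind, in the IAO basis.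

Keep your eye on C7 and C5 on one side of the ring, and on O2 and C3 on the other. How far apart do these two pairs stand? In the calculation, 2% into the stretch of the path in which the bonds change, the electronic energy at B3LYP-D3(BJ)/def2-SVP in the gas phase stands at 9.0 kcal/mol above the complex of the two partners; C7-C5 is 2.67 Å long (bond order 0.06), O2-C3 is 2.66 Å long (0.05).

Where does the transition state lie? On the computed path, the transition state lies at 44% of the stretch of the path in which the bonds change. How high is it? The calculation gives a 16.8 kcal/mol barrier above the complex of the two partners, in electronic energy at B3LYP-D3(BJ)/def2-SVP in the gas phase. Beside it stands a 23.3 kcal/mol barrier above the complex of the two partners, in electronic energy at ωB97M-V/def2-TZVP//B3LYP-D3(BJ)/def2-SVP in the gas phase. How far have the two forming bonds come at that point? The two forming bonds have made 34% of their change in bond order at the transition state, on average: by that measure (under 40% early, over 60% late) it is early; where it lies on the way, in per cent of the stretch, is another measure. The path has a single stage.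

Return to C7-C5 and O2-C3, the two bonds that form in this step. 74% into the stretch of the path in which the bonds change, the electronic energy at B3LYP-D3(BJ)/def2-SVP in the gas phase stands at 0.3 kcal/mol above the complex of the two partners; C7-C5 is 1.77 Å long (bond order 0.86), O2-C3 is 1.94 Å long (0.62). From the point at 74% of that stretch the energy has 33.6 kcal/mol yet to fall to the minimum at the product end of the path. In the calculation the step shows a reaction energy that comes to -33.3 kcal/mol between the minima at the two ends of the path, in electronic energy at B3LYP-D3(BJ)/def2-SVP in the gas phase. Oxidised sulfur needs a larger basis than def2-SVP. With the geometries unchanged, a better level, ωB97M-V/def2-TZVP, gives this step a reaction energy of -29.2 kcal/mol.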